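What happens to the atoms of this cyclopropane when its ring opens, and what barrier goes with that step?

Start from the groups on the two ring carbons that react in `C[C:1]1(N)C[C:2]1(N)[CH:4]=O>>C[CH:1](N)C[C:2](N)=[C:4]=O`: C1 bears a methyl group and an amino group, and C2 bears an amino group and a formyl group, whose carbon is C4. This step is classed by the bonds that change in it: a carbon-hydrogen bond forms, a carbon-carbon bond breaks, a carbon-hydrogen bond breaks and a carbon-carbon single bond becomes a double bond; the other members are steps that start from one molecule, taken from two public data sets and computed anew, that share this pattern. The sorting looks at the changing bonds and at which of them share an atom, at nothing beyond in the molecule; the members hold up to 10 non-hydrogen atoms.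

The reactant is a three-membered carbon ring made of C1, C2 and one methylene carbon, and C1-C2 is the ring bond between the two substituted carbons. C4 is an aldehyde carbon, with a double bond to oxygen, a single bond to C2 and a bond to H4. Neither C1 nor C2 bears a hydrogen in the reactant, so H4 is the one hydrogen among the reacting atoms. C1 and C4 are both bonded to C2, so they stand one atom apart. In this step C4-H4 breaks and C1-H4 forms. C1-C2 breaks in the same step, and the ring opens. At the saddle point C1, C2, C4 and H4 form a ring of four atoms. The product is an open-chain ketene: C2-C4 is now a double bond, C4 keeps its double bond to oxygen, and C1 bears the former H4 and is joined to C2 through the methylene carbon alone.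

Measured from the minimum at the reactant end of the path, the two barriers share one level, B3LYP-D3(BJ)/def2-SVP, which also gave geometries and harmonic frequencies; the gas counts as ideal, 1 atm, 298.15 K; in this class one molecule passes through the saddle point. A free energy of activation holds more than the electronic barrier: the changes in zero-point energy and thermal enthalpy, and the entropy change times minus the temperature. This step's barrier goes from 35.3 kcal/mol in electronic energy to 32.4 kcal/mol in free energy: by -2.9 kcal/mol. The entropy term alone comes to -0.3 kcal/mol: a single molecule keeps its translation and nearly all its rotation on the way to the saddle point. Four in five of 270 counted steps of the class show a correction from -6.1 kcal/mol to -2.0 kcal/mol, median -3.1 kcal/mol; this step's correction lies inside that range. The rule to carry over: electronic barrier less 3.1 kcal/mol gives the barrier in free energy, within 3.0 kcal/mol for at least four in five counted steps. The rule's answer for this step is 32.2 kcal/mol, the calculated barrier 32.4 kcal/mol; they part by 0.2 kcal/mol: inside the margin. This step's electronic barrier is better taken from ωB97M-V/def2-TZVP, which on the same geometries gives 43.2 kcal/mol.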